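`N#CC[N:6]=[N+:2]=[N-:9].C[C:5](C)=[CH2:7]`

Two bonds have to be made, N6-C7 and N9-C5, and none is broken outright. The partners are the azide `N#CC[N:6]=[N+:2]=[N-:9]` and the alkene `C[C:5](C)=[CH2:7]`; the ring compound that results is `C[C:5]1(C)[N:9]=[N:2][N:6](CC#N)[CH2:7]1`. In the azide, N6 carries the cyanomethyl group and is joined to the central nitrogen N2, which bears the formal positive charge; N9 is the terminal nitrogen with the formal negative charge. In the alkene, C5 carries the two methyl groups and C7 is the methylene end. The substituted nitrogen N6 goes to the methylene carbon C7, and the terminal nitrogen N9 goes to the carbon C5 with its two methyl groups. In the drawn structures N6-N2 drops to a single bond, and C7-C5 drops to a single bond as well. N2-N9 is drawn as a double bond on both sides. The formal charges of the azide are gone in the ring compound, whose ring counts five members: three nitrogen atoms and two carbon atoms.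

At the saddle point the reacting atoms N6, N2, N9, C5 and C7 form a ring of five atoms. Three questions are open. How are the bond changes spread over the path? Where on that path does the transition state lie? How high is the barrier?

Two conventions are needed for what comes next: the bond orders are of Wiberg's kind, in the IAO basis and the charges are IAO charges. On the spread of the bond changes, along the path the bonds change in one stage. For each of the two new bonds the midpoint of its change can be located: N6-C7 reaches half of its change at 53% of the stretch of the path in which the bonds change, and N9-C5 reaches half of its change at 52% of that stretch.

For the energies, barriers are counted from the complex of the two partners; unless something else is named they are given in electronic energy, in the gas phase, at B3LYP-D3(BJ)/def2-SVP. The place to look now is the top of the energy profile, with attention to the two contacts between nitrogen and carbon. As to its location, the transition state lies at 39% of the stretch of the path in which the bonds change, and judged by how far the bond changes have come, the transition state is early. The geometry there is as follows: 39% into the stretch of the path in which the bonds change, the electronic energy at B3LYP-D3(BJ)/def2-SVP in the gas phase stands at 18.8 kcal/mol above the complex of the two partners; N6-C7 is 2.19 Å long (bond order 0.32), N9-C5 is 2.18 Å long (0.32). The optimised structures give a barrier in electronic energy above the complex of the two partners at B3LYP-D3(BJ)/def2-SVP in the gas phase that comes to 18.8 kcal/mol. A single-point energy on the same geometries yields a barrier in electronic energy above the complex of the two partners at ωB97M-V/def2-TZVP//B3LYP-D3(BJ)/def2-SVP in the gas phase that comes to 23.4 kcal/mol.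

What remains is the product end of the path, where the five-membered ring is closing. The quantities to look at are again the two lengths between nitrogen and carbon, their bond orders, and the energy relative to the complex of the partners. Close to the end of the stretch the calculation finds this: 97% into the stretch of the path in which the bonds change, the electronic energy at B3LYP-D3(BJ)/def2-SVP in the gas phase stands at 16.4 kcal/mol below the complex of the two partners; N6-C7 is 1.59 Å long (bond order 0.91), N9-C5 is 1.62 Å long (0.88).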